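Which bonds have to be made and which broken between the labelled atoms of `COC(=O)[c:2]1[n:11][n:1][cH:3][n:5][n:8]1.CO[C:10]#[C:4]C>>COC(=O)[C@:2]12[N:11]=[N:1][C@H:3]([N:5]=[N:8]1)[C:4](C)=[C:10]2OC`? The step drawn here, read from left to right, is a Diels-Alder reaction of an azine with an alkyne.

Start with the bonds you have to make: C2-C10 forms, and C3-C4 forms. And the bonds to break? The drawing breaks none outright; the bonds of the ring and of the alkyne change their type instead.

What are you looking at on the left? `COC(=O)[c:2]1[n:11][n:1][cH:3][n:5][n:8]1` is a tetrazine, a six-membered ring of four nitrogens and two carbons, running C2, N11, N1, C3, N5, N8. C2 bears the methyl ester group, and C3 bears a hydrogen. `C[C:4]#[C:10]OC` is the alkyne, with the triple bond C10-C4; C10 carries a methoxy group and C4 carries a methyl group. The new bonds pair the ester-bearing C2 with the methoxy-bearing C10, and the hydrogen-bearing C3 with the methyl-bearing C4.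

And on the right? In `COC(=O)[C@:2]12[N:11]=[N:1][C@H:3]([N:5]=[N:8]1)[C:4](C)=[C:10]2OC`, C2 and C3 are bridgeheads of a bicyclic skeleton, joined by three bridges of two atoms each: N11 and N1, N8 and N5, C10 and C4. N11-N1 rises to a double bond, and N8-N5 rises to a double bond. C2-N11, C2-N8, N1-C3 and N5-C3 each drop to a single bond. C10-C4, triple on the left, is a double bond on the right.

Each barrier stands above the separated molecules; barriers are told in electronic energy, at B3LYP-D3(BJ)/def2-SVP; every structure stays as optimised in the gas phase; a solvent model changes the energy alone. The barrier of this step is 6.7 kcal/mol in a conductor-like polarizable continuum model of acetonitrile, 8.7 kcal/mol in the SMD (solvation model based on density) continuum model of acetonitrile: the change of model shifts the barrier by +2.0 kcal/mol. In the class as counted, 182 steps, the shift of the barrier has +1.8 kcal/mol as its median and +1.3 kcal/mol to +2.3 kcal/mol as the span of eight in ten; this step, itself counted, lies within that span. For a further step that belongs to this class, the barrier in the conductor-like model of acetonitrile plus 1.8 kcal/mol serves as the estimate of the one in the SMD model of acetonitrile; that estimate has a margin of 0.5 kcal/mol, the span's greatest distance from the median; such a margin leaves each model's own error aside. For the step at hand, 6.7 kcal/mol plus 1.8 kcal/mol gives 8.5 kcal/mol; the calculation in the SMD model of acetonitrile gives 8.7 kcal/mol; the two lie 0.2 kcal/mol apart, inside the margin; with nothing added the gap would be 2.0 kcal/mol.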